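Note to self, starting at the reactant end of the path, with every bond still as drawn on the left: `CC[C:9]1=[CH:7][C@:6](C)([C:2](=O)OC)[CH:8]=[CH:3]1>>CC[C:9]1=[CH:3][CH:8]=[C:6](C)[C@H:7]1[C:2](=O)OC`.

As drawn, from left to right, this step is a [1,5]-sigmatropic shift of an acyl group around a cyclopentadiene ring.

Reactant first. It is a five-membered carbon ring, read round as C6, C7, C9, C3, C8 and back to C6. C6 is the one saturated ring carbon, and it has four carbon neighbours: C7 and C8 in the ring, a methyl carbon, and C2. C2 is the carbonyl carbon of a methyl ester, so the group on C6 is the ester group, attached through that carbonyl carbon. The ring double bonds stand at C7-C9 and C3-C8. C9 carries an ethyl group and no hydrogen. C7, C8 and C3 carry one hydrogen each.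

Now the product. The ring is again made of the same five carbons, and the ester group stands on C7. C7 is now the saturated ring carbon, bonded to its hydrogen, to C2, and to its ring neighbours C6 and C9. C6 keeps its methyl group and has lost the ester group. C9 keeps its ethyl group, and C3 and C8 keep their hydrogens. C7 has its hydrogen on both sides, so no hydrogen moves, and reactant and product are isomers.

Now the bonds. C2-C7 forms and C2-C6 breaks, which carries the ester group from C6 to the neighbouring ring carbon C7. At C2 itself, the carbonyl oxygen and the methoxy group stay bonded on both sides. In the ring, the drawn double bonds change places: C7-C9 drops to a single bond, C3-C8 drops to a single bond, C6-C8 rises to a double bond, and C9-C3 rises to a double bond. The product ring therefore has its double bonds at C6-C8 and C9-C3, joined through the single bond C3-C8.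

Last, the surroundings of the two ring carbons that exchange the ester group. C6 bears the methyl group throughout. C8, its other ring neighbour, bears a hydrogen and is bonded to C3, which also bears a hydrogen. Bonded to C7, the carbon that receives C2, are a hydrogen, C6 with its methyl group, and C9 with its ethyl group.

At B3LYP-D3(BJ)/def2-SVP in the gas phase: electronic energies, counted from the minimum at the reactant end of the path; a bond's progress is the share made of its change in Wiberg bond order between the path's two ends.

The barrier comes to 27.8 kcal/mol, the reaction energy to -3.9 kcal/mol.

The saddle point has C2-C7 at 1.85 Å (bond order 0.45) and C2-C6 at 1.86 Å (bond order 0.46).

49%: so far, on the mean, the two forming and breaking bonds have come at the saddle point; over 184 steps of the class, computed alike, the median is 49%, and the middle eight tenths run from 48% to 52%: this step lies at that median.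

These steps split at their median reaction energy, -2.7 kcal/mol: the half with the lower reaction energies has its saddle points at a median of 49%, the other half at 50%: within a point of each other: in this class the two halves do not part; this step is of the half with the lower reaction energies.

Beside two other classes computed alike, from the most downhill on, each with its median reaction energy and the median of how far the bonds have come at its saddle points: 156 steps of the kind a reduction of a carbonyl group by a borane (hydride from boron to carbon): -41.2 kcal/mol, 31%; 32 steps of the kind a 1,3-dipolar cycloaddition of a nitrone to a thiocarbonyl group: -15.2 kcal/mol, 34%; this step's own class, 184 steps: -2.7 kcal/mol, 49%.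

Eight of ten or more of the steps of this step's class keep within 3 points of its median; allow for as much on a next step of the class.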